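`Cl[C:5]1=[CH:8][CH:2]=[CH:3]C1.C1COC([CH:9]=[O:7])O1`

Two new bonds, C5-C9 and C3-O7, form in the step we write up as `Cl[C:5]1=[CH:8][CH:2]=[CH:3]C1.C1COC([CH:9]=[O:7])O1>>Cl[C@:5]12C[C@H:3]([CH:2]=[CH:8]1)[O:7][C@@H:9]2C1OCCO1`. No bond is drawn as breaking outright. C9-O7 drops to a single bond, C5-C8 and C2-C3 each drop to a single bond, and C8-C2 rises to a double bond. The chlorine stands on C5, C9 carries the five-membered ring with two oxygens, and the methylene carbon links C5 and C3 on both sides of the arrow.

The step drawn here, read from left to right, is a hetero-Diels-Alder reaction of a diene with a heterodienophile.

At the transition state, C5, C8, C2, C3, O7 and C9 form a ring of six atoms, and the shape is endo.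

So how high is the barrier of this step, and which of several correct numbers do we mean by that word? What happens when we pass from bare electronic energy to free energy? What does the choice of functional and basis do, and what does a continuum do?

We fix a convention before any number: here the level is ωB97M-V/def2-TZVP//B3LYP-D3(BJ)/def2-SVP in the gas phase, energies are told in electronic energy and a barrier is measured from the separated molecules, save where something else is named. On that footing the saddle point has a 13.3 kcal/mol barrier above the separated molecules, in electronic energy at ωB97M-V/def2-TZVP//B3LYP-D3(BJ)/def2-SVP in the gas phase.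

Zero-point energy is the vibrational energy that molecules keep in their lowest vibrational state. With that term included, the step has a 15.5 kcal/mol barrier above the separated molecules, in electronic energy with zero-point energy at ωB97M-V/def2-TZVP//B3LYP-D3(BJ)/def2-SVP in the gas phase. Enthalpy comes next, and there we read a 14.5 kcal/mol barrier above the separated molecules, in enthalpy at ωB97M-V/def2-TZVP//B3LYP-D3(BJ)/def2-SVP in the gas phase. Now free energy enters, and the same saddle point carries a 29.7 kcal/mol barrier above the separated molecules, in free energy (harmonic, 1 atm) at ωB97M-V/def2-TZVP//B3LYP-D3(BJ)/def2-SVP in the gas phase. Another treatment of the low modes brings a 29.9 kcal/mol barrier above the separated molecules, in free energy (low modes after Grimme, 1 atm) at ωB97M-V/def2-TZVP//B3LYP-D3(BJ)/def2-SVP in the gas phase. Then we turn to the standard state, where the step has a 27.8 kcal/mol barrier above the separated molecules, in free energy (harmonic, 1 M) at ωB97M-V/def2-TZVP//B3LYP-D3(BJ)/def2-SVP in the gas phase. The low-mode treatment in that same standard state brings a 28.0 kcal/mol barrier above the separated molecules, in free energy (low modes after Grimme, 1 M) at ωB97M-V/def2-TZVP//B3LYP-D3(BJ)/def2-SVP in the gas phase.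

Now the geometries stay and the level is what we vary: one set of structures, the saddle point and the minima on both sides as optimised at B3LYP-D3(BJ)/def2-SVP, gives a barrier in electronic energy above the separated molecules in the gas phase of 8.4 kcal/mol at B3LYP-D3(BJ)/def2-SVP, 17.6 kcal/mol at B3LYP/6-31G(d), 10.3 kcal/mol at M06-2X/6-31G(d), 14.1 kcal/mol at ωB97X-D/6-311+G(d,p) and 13.3 kcal/mol at ωB97M-V/def2-TZVP. Let us take these levels one at a time against the level of the geometries themselves. To begin with, from B3LYP-D3(BJ)/def2-SVP to B3LYP/6-31G(d)//B3LYP-D3(BJ)/def2-SVP the barrier, counted from the separated molecules, rises by 9.2 kcal/mol; both barriers are in electronic energy in the gas phase. Next on the board, from B3LYP-D3(BJ)/def2-SVP to M06-2X/6-31G(d)//B3LYP-D3(BJ)/def2-SVP the barrier, counted from the separated molecules, rises by 1.9 kcal/mol; both barriers are in electronic energy in the gas phase. And for the third, from B3LYP-D3(BJ)/def2-SVP to ωB97X-D/6-311+G(d,p)//B3LYP-D3(BJ)/def2-SVP the barrier, counted from the separated molecules, rises by 5.7 kcal/mol; both barriers are in electronic energy in the gas phase.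

What does a continuum do? We have two solvents here, each with two models. For the first solvent, at B3LYP-D3(BJ)/def2-SVP, in electronic energy, a conductor-like polarizable continuum model of acetonitrile in place of the gas phase raises the barrier, counted from the separated molecules, by 1.2 kcal/mol. Its second model comes next: at B3LYP-D3(BJ)/def2-SVP, in electronic energy, the SMD (solvation model based on density) continuum model of acetonitrile in place of the gas phase raises the barrier, counted from the separated molecules, by 2.0 kcal/mol. Turning to the other solvent, at B3LYP-D3(BJ)/def2-SVP, in electronic energy, a conductor-like polarizable continuum model of toluene in place of the gas phase moves the barrier, counted from the separated molecules, by 0.7 kcal/mol: the two values count as about the same. With its second model, at B3LYP-D3(BJ)/def2-SVP, in electronic energy, the SMD (solvation model based on density) continuum model of toluene in place of the gas phase raises the barrier, counted from the separated molecules, by 1.7 kcal/mol.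

Where does the step lead? The path closes with a reaction energy of -7.1 kcal/mol between the minima at the two ends of the path, in electronic energy at B3LYP-D3(BJ)/def2-SVP in the gas phase. The calculation gives a reaction energy of -11.0 kcal/mol between the minima at the two ends of the path, in electronic energy at ωB97M-V/def2-TZVP//B3LYP-D3(BJ)/def2-SVP in the gas phase.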